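Groups at the reacting atoms, read off the drawings. In the chloroketene `O=[C:8]=[CH:1]Cl`, C1 carries one chlorine and one hydrogen, and its neighbour C8 carries nothing beyond the doubly bonded oxygen. In the parent ketene `O=[C:2]=[CH2:9]`, C9 is a methylene end with two hydrogens, and its neighbour C2 likewise carries nothing beyond the doubly bonded oxygen. So C2 and C8 each sit between two double bonds, one to oxygen and one to carbon, while C1 and C9 are the outer carbons of their molecules. The chlorine on C1 is the one substituent in the system apart from hydrogen and the two oxygens.

The step as drawn is `O=[C:2]=[CH2:9].O=[C:8]=[CH:1]Cl>>O=[C:2]1[CH2:9][C:8](=O)[C@@H:1]1Cl`. As drawn, from left to right, this step is a [2+2] cycloaddition of two ketenes to a cyclobutane-1,3-dione.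

The labels pair the atoms crosswise, each outer carbon with the oxygen-bearing carbon of the other molecule. C9-C8 forms, joining the methylene end of the ketene to the oxygen-bearing carbon of the chloroketene. C2-C1 forms, joining the oxygen-bearing carbon of the ketene to the chlorine-bearing carbon of the chloroketene. C9-C2 drops to a single bond, and C1-C8 drops to a single bond. As drawn, no bond breaks: the two carbon-oxygen double bonds stay in place, and the chlorine stays on C1 with its hydrogen. New in `O=[C:2]1[CH2:9][C:8](=O)[CH:1]1Cl` is a four-membered ring of carbons running C1, C2, C9, C8, with ketone groups at C2 and C8 across the ring from each other, a ring methylene at C9, and chlorine and hydrogen on C1.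

Both barriers are electronic energies in the gas phase, counted from the separated molecules, on geometries from B3LYP-D3(BJ)/def2-SVP. 10.2 kcal/mol at B3LYP-D3(BJ)/def2-SVP, 13.2 kcal/mol at B3LYP-D3(BJ)/def2-TZVP: this step's barrier moves by +3.0 kcal/mol between the two. Eight of ten of the 99 steps of its class computed alike show a move between +1.7 kcal/mol and +4.0 kcal/mol, with a median of +3.0 kcal/mol: this step lies inside that span. The barrier at B3LYP-D3(BJ)/def2-SVP with the class's median added came within 1.3 kcal/mol of the barrier at B3LYP-D3(BJ)/def2-TZVP in eight of ten or more of these steps: allow for as much on a next step of the class. Tried on this step: 13.2 kcal/mol expected, 13.2 kcal/mol found at B3LYP-D3(BJ)/def2-TZVP: off by 0.0 kcal/mol, inside the allowance.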